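`Br/[CH:4]=[CH:3]/[CH:1]=[CH2:6].O=C1C=C(Cl)C(=O)[CH:7]=[CH:5]1>>O=C1C=C(Cl)C(=O)[C@@H:7]2[C@@H:4](Br)[CH:3]=[CH:1][CH2:6][C@H:5]12`

`C/[CH:4]=[CH:3]/[CH:1]=[CH2:6].O=C1C=C(Cl)C(=O)[CH:7]=[CH:5]1>>C[C@@H:4]1[CH:3]=[CH:1][CH2:6][C@H:5]2C(=O)C=C(Cl)C(=O)[C@@H:7]12`

Read from left to right, both reactions drawn here are of one class: each is a Diels-Alder reaction.

The two drawings differ at one place, the group on C4: a bromine atom in the bromo member and a methyl group in the methyl member. In each member the diene is an open chain of four carbons, C4, C3, C1 and C6, with double bonds at C3-C4 and C6-C1, and C6 is a methylene end. The partner in both is one benzoquinone, a six-membered ring with two carbonyl groups and one chlorine atom. Its reacting carbons are C5 and C7, the two ends of the ring double bond that bears no chlorine; the chlorine stands on the other ring double bond, outside the reacting atoms. Two bonds form, C6-C5 and C4-C7, and none breaks as drawn. C6-C1, C3-C4 and C5-C7 each drop to a single bond, and C1-C3 rises to a double bond. The varied group thus sits on an atom that gains a bond. Each product has a new six-membered ring of C4, C3, C1, C6, C5 and C7, fused to the quinone ring along C5-C7, and it keeps both carbonyl groups and the chlorine.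

The barriers are told in electronic energy, all of them at B3LYP-D3(BJ)/def2-SVP; both media are asked on one set of geometries, optimised in the gas phase; a barrier means, for both members, the height above the separated molecules; a gap is called only where it is larger than 1.0 kcal/mol. The members are compared by their exo transition states, and the endo ones are left out.

The bromo member's barrier stands at 9.8 kcal/mol and the methyl member's at 6.4 kcal/mol in the gas phase; between the two lies a gap of 3.4 kcal/mol, the methyl member being the lower.

The barriers in a conductor-like polarizable continuum model of toluene are 9.2 kcal/mol for the bromo member and 6.1 kcal/mol for the methyl member; between the two lies a gap of 3.1 kcal/mol, the methyl member being the lower.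

From the gas phase to the conductor-like model of toluene the bromo member's barrier moves by -0.6 kcal/mol and the methyl member's by -0.3 kcal/mol; the methyl member's barrier less the bromo member's makes a gap of -3.4 kcal/mol before the change and of -3.1 kcal/mol after, a move of 0.3 kcal/mol.

With 3,493 pairs of 3,736 reactions of this class counted, the median size of a barrier's move is 0.4 kcal/mol, that of a gap's move 0.2 kcal/mol; 0.5 kcal/mol or less holds for eight of ten gaps; of the 2,041 pairs whose gap is called in the gas phase, the order is kept in the conductor-like model of toluene by 1,891, turned round by none and too close to call for 150; this pair is one of those counted.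

Where a further pair of the class comes in, take the gap in the gas phase as the estimate of the gap in the conductor-like model of toluene, usually to within 0.5 kcal/mol; the barriers themselves move at least twice as far: 0.4 kcal/mol in the median against 0.2 kcal/mol; these numbers are on the change of medium alone, not on how true the continuum model is.

The gap of this pair moves by 0.3 kcal/mol, which lies within the 0.5 kcal/mol of eight in ten; the methyl member has the lower barrier in the gas phase and in the conductor-like model of toluene alike: the order holds.

How often such an estimate holds was counted on some computed cases of the class; for further cases it may hold less often.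

On the same geometries the more reliable ωB97M-V/def2-TZVP gives gas-phase barriers of 17.1 kcal/mol for the bromo member and 13.9 kcal/mol for the methyl member.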